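`CC[C:5](=[O:8])/[CH:2]=[C:1](/C)[O:7][C:4](=O)CC#N>>CC/[C:5]([O:8][C:4](=O)CC#N)=[CH:2]/[C:1](C)=[O:7]`

`CC[C:5](=[O:8])/[CH:2]=[C:1](/C)[O:7][C:4](=O)c1ccc(Cl)cc1>>CC/[C:5]([O:8][C:4](=O)c1ccc(Cl)cc1)=[CH:2]/[C:1](C)=[O:7]`

The two reactions drawn here belong to one class: read from left to right, each is a 1,5-shift of an acyl group between the two oxygens of an enol ester of a 1,3-dicarbonyl compound.

The two structures differ in one group, the one on C4: the cyanomethyl member carries a methylene bearing a cyano group there, and the 4-chlorophenyl member carries a benzene ring with a chlorine atom para to C4. The rest of the two reactants is identical. Each reactant has a chain of five atoms between its two reacting oxygens: O7, C1, C2, C5, O8. C1 carries a methyl group and is joined by a double bond to C2, which holds one hydrogen. C5 carries an ethyl group and is a ketone carbon, double-bonded to O8. O7 links C1 to C4, the carbonyl carbon of the ester. In both reactions the bond O8-C4 forms and the bond O7-C4 breaks. The chain changes in the same step: C5-C2 rises to a double bond, C1-O7 rises to a double bond, O8-C5 drops to a single bond and C2-C1 drops to a single bond. The varied group is bonded directly to C4, the atom shared by the forming and the breaking bond. Each product is again an enol ester, an isomer of its reactant: C1, with its methyl group, is now the ketone carbon, and C5, with its ethyl group, is the enol carbon bearing the ester oxygen O8.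

Either member's barrier starts from the reactant at its lowest located minimum; both media are asked on one set of geometries, optimised in the gas phase; electronic energy and the level B3LYP-D3(BJ)/def2-SVP hold for every barrier here; which barrier is the lower is said only for gaps over 1.0 kcal/mol. The cyanomethyl member's barrier stands at 10.7 kcal/mol and the 4-chlorophenyl member's at 15.4 kcal/mol in the gas phase: the two lie 4.7 kcal/mol apart, and the cyanomethyl member has the lower barrier. In a conductor-like polarizable continuum model of acetonitrile, the cyanomethyl member has a barrier of 9.8 kcal/mol and the 4-chlorophenyl member one of 15.5 kcal/mol, a gap of 5.7 kcal/mol with the cyanomethyl member as the lower. Going from the gas phase to the conductor-like model of acetonitrile, the barrier of the cyanomethyl member moves by -0.9 kcal/mol, that of the 4-chlorophenyl member by +0.1 kcal/mol; the gap between the two, counted as the 4-chlorophenyl member's barrier less the cyanomethyl member's, changes from +4.7 kcal/mol to +5.7 kcal/mol, by 1.0 kcal/mol. Across 311 counted pairs of 235 reactions in this class, a gap moves by 0.3 kcal/mol in the median where a barrier moves by 0.5 kcal/mol (sizes alone), and by 0.8 kcal/mol or less in eight pairs of ten; counted over the 175 pairs whose gap is called in the gas phase: the same order in the conductor-like model of acetonitrile in 149, the other order in none, too close to call in 26; this pair is one of those counted. As for a further pair of this class, the gap in the conductor-like model of acetonitrile is usually found within 0.8 kcal/mol of the gap in the gas phase; against a gap's 0.3 kcal/mol, a barrier's own median move is 0.5 kcal/mol: more, but not twice as much; how true the continuum model is lies outside these numbers. Worked on this pair: a move of 1.0 kcal/mol, beyond the 0.8 kcal/mol that eight of ten keep; the pair's order holds: the cyanomethyl member has the lower barrier in the gas phase and in the conductor-like model of acetonitrile.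

How often such an estimate holds was counted on some computed cases of the class; for further cases it may hold less often.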